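Read off the drawing `CC(C)[C:2]#[N+:8][O-:4].C/[CH:5]=[CH:7]/[N+](=O)[O-]>>CC(C)[C:2]1=[N:8][O:4][C@H:5](C)[C@H:7]1[N+](=O)[O-]`, an isopropyl group sits on C2 of the nitrile oxide, a methyl group on C5 of the alkene and a nitro group on C7. As drawn, from left to right, this step is a 1,3-dipolar cycloaddition of a nitrile oxide to an alkene. The left side holds two molecules. In `CC(C)[C:2]#[N+:8][O-:4]`, C2 is triple-bonded to N8, which carries a formal positive charge, and N8 is singly bonded to O4, which carries a formal negative charge. In `C/[CH:5]=[CH:7]/[N+](=O)[O-]`, C5 and C7 are joined by a double bond, each bears one hydrogen, and the methyl and nitro groups stand trans across that bond. The right side holds one molecule, `CC(C)[C:2]1=[N:8][O:4][C@H:5](C)[C@H:7]1[N+](=O)[O-]`, with a ring of five atoms in the sequence C2, N8, O4, C5, C7. Two bonds form, C2-C7 and O4-C5, and no bond breaks as drawn. The new bond C2-C7 joins the isopropyl-bearing carbon to the nitro-bearing carbon, and the new bond O4-C5 joins the oxygen to the methyl-bearing carbon. C7-C5 drops to a single bond, and C2-N8 is a double bond in the ring. N8 and O4 carry no formal charge in the product, and C5 and C7 are drawn with defined configurations. Electronic energies in the gas phase are used throughout; the geometries come from B3LYP-D3(BJ)/def2-SVP and stay the same at both levels; reaction energies are differences between the separate, relaxed molecules of the two sides. This step's reaction energy reads -43.7 kcal/mol at M06-2X/def2-TZVP and -47.9 kcal/mol at ωB97M-V/def2-TZVP; the shift is -4.2 kcal/mol. In this class, with 1,539 steps counted, the shift has a median of -4.3 kcal/mol, eight of ten from -5.1 kcal/mol to -3.3 kcal/mol; among those counted, this step lies inside that span. With a further step of this class in hand, the reaction energy at ωB97M-V/def2-TZVP is estimated as the one at M06-2X/def2-TZVP less 4.3 kcal/mol, give or take 1.0 kcal/mol, that span's farthest reach from its median; that margin is on the change of level alone. On this step: -43.7 kcal/mol less 4.3 kcal/mol gives -48.0 kcal/mol; the calculation at ωB97M-V/def2-TZVP has -47.9 kcal/mol; 0.1 kcal/mol apart, inside the margin.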